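Let us look at the board: one group is all that separates `C#CC(C)(C)c1cccc(Cl)c1` from `C#CC(C)(C)Cl`. The carbon that carries the two methyl groups bears a 3-chlorophenyl group in one alkyne and a chloro group in the other, and we call them the 3-chlorophenyl member and the chloro member. Each alkyne reacts with `CSO`, and we draw the step for the 3-chlorophenyl member as `CC(C)(c1cccc(Cl)c1)[C:4]#[CH:8].C[S:6][OH:3]>>CC(C)(c1cccc(Cl)c1)/[CH:4]=[CH:8]/[S@:6](C)=[O:3]`. Reading the labels, C4-H3 forms, C8-S6 forms and O3-H3 breaks, all in the same step. The carbon with the changed group keeps all its bonds. The change sits next to C4, an atom that gains a bond.

We have two questions on the board. How high is the barrier in each member? And how far has each bond come at each transition state?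

For the energies, unless something else is named, an energy here is an electronic energy at ωB97M-V/def2-TZVP on geometries from B3LYP-D3(BJ)/def2-SVP in the gas phase and a barrier is counted from the separated molecules. From the 3-chlorophenyl member to the chloro member the barrier in electronic energy above the separated molecules at ωB97M-V/def2-TZVP//B3LYP-D3(BJ)/def2-SVP in the gas phase goes down by 2.6 kcal/mol, from 14.7 kcal/mol to 12.1 kcal/mol.

Now we turn to the two transition states. The charges are IAO charges and the bond orders are of Wiberg's kind, in the IAO basis, at B3LYP-D3(BJ)/def2-SVP. We start at C4, beside the changed group, and ask about C4-H3. The share of its change in bond order that C4-H3 has made at the transition state of the chloro member, 29%, is smaller than that at the transition state of the 3-chlorophenyl member, 36%. The hydrogen that arrives at C4 comes from O3, so O3-H3 is our next bond. The share of its change in bond order that O3-H3 has made at the transition state of the chloro member, 30%, is smaller than that at the transition state of the 3-chlorophenyl member, 37%. How do these two bonds stand within each member? O3-H3 and C4-H3 are about equally far along at the transition state of the 3-chlorophenyl member, and at the transition state of the chloro member, O3-H3 and C4-H3 are about equally far along.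

That leaves C8-S6, on the terminal carbon. At the transition state of the chloro member, C4-H3 is less advanced than C8-S6, and C8-S6 is further along than O3-H3 at the transition state of the chloro member. Across the pair, the two members are about the same in the share of its change in bond order that C8-S6 has made, the charge on C4, the charge on S6, the charge on O3 and the charge on H3, all at the transition state. What charge does the terminal carbon carry as S6 arrives? The calculation shows C8 with a charge of -0.23 e at the transition state of the 3-chlorophenyl member and C8 with a charge of -0.21 e at the transition state of the chloro member. And where on the path do these saddle points lie? We find that the transition state is early in both members.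

Now we follow each path to its end, at `C[S@:6](=[O:3])/[CH:8]=[CH:4]/C(C)(C)c1cccc(Cl)c1` and `C[S@:6](=[O:3])/[CH:8]=[CH:4]/C(C)(C)Cl`, with S6 on C8 and the former H3 on C4. The reaction energy in electronic energy between the separate, relaxed molecules of the two sides at ωB97M-V/def2-TZVP//B3LYP-D3(BJ)/def2-SVP in the gas phase for the chloro member, -33.8 kcal/mol, is lower than that for the 3-chlorophenyl member, -31.3 kcal/mol.

Finally, we read the barriers once more, with the method that made the geometries: the barrier in electronic energy above the separated molecules at B3LYP-D3(BJ)/def2-SVP in the gas phase for the chloro member, 6.8 kcal/mol, is lower than that for the 3-chlorophenyl member, 8.5 kcal/mol.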